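`C1CC1[NH+:2](C1CC1)[BH3-:1].C[CH:9]=[O:8]`

The one change sits on N2: `[BH3-][NH+](C1CC1)C1CC1` carries two cyclopropyl groups on that atom, and `[BH3-][NH+](COC)COC` carries two methoxymethyl groups. Both meet `CC=O`.

What has to happen in the step? Drawn for the cyclopropyl member, it is `C1CC1[NH+:2](C1CC1)[BH3-:1].C[CH:9]=[O:8]>>C1CC1[N:2](C1CC1)[BH2:1].C[CH2:9][OH:8]`. H2 moves from N2 to O8, and H1 moves from B1 to C9: H2-N2 and B1-H1 break, H2-O8 and H1-C9 form, and C9-O8 drops to a single bond. The methoxymethyl member changes the same bonds. N2 is an atom that loses a bond, and the varied groups stand directly on it. What does a change on that atom do to the barrier, to the bonds at the transition state, to the charge on N2 and to the end of the step?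

How high is the barrier in each member? Unless something else is named, an energy here is an electronic energy at ωB97M-V/def2-TZVP on geometries from B3LYP-D3(BJ)/def2-SVP in the gas phase, and a barrier is counted from the separated molecules. With that convention, from the methoxymethyl member to the cyclopropyl member the barrier in electronic energy above the separated molecules at ωB97M-V/def2-TZVP//B3LYP-D3(BJ)/def2-SVP in the gas phase goes down by 2.9 kcal/mol, from 6.3 kcal/mol to 3.4 kcal/mol.

How far has each bond come at the transition state? By bond order is meant the Wiberg bond order in the IAO basis, by charge the IAO charge, at B3LYP-D3(BJ)/def2-SVP. The bond on the varied atom comes up for inspection here: H2-N2, with H2-O8 forming on H2. At the transition state of the methoxymethyl member, H2-O8 and H2-N2 are about equally far along, and H2-O8 and H2-N2 are about equally far along at the transition state of the cyclopropyl member.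

And the hydrogen on boron? H1 passes from B1 to C9 in the same step. B1-H1 and H1-C9 are about equally far along at the transition state of the methoxymethyl member, and at the transition state of the cyclopropyl member, B1-H1 and H1-C9 are about equally far along. Set against the bond on N2, at the transition state of the methoxymethyl member, H2-N2 is less advanced than H1-C9, and at the transition state of the cyclopropyl member, H1-C9 is further along than H2-N2.

Where on the path does the transition state stand? The transition state is early in both members. Beside that, the two members are about the same in the mean share of their change in bond order that the four forming and breaking bonds have made, the charge on H2, the charge on B1, the charge on H1, the charge on C9, the charge on O8 and the synchronicity, all at the transition state.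

What charge sits on N2 itself, the atom that bears the groups? The charge on N2 at the transition state of the cyclopropyl member, -0.17 e, is more positive than that at the transition state of the methoxymethyl member, -0.21 e.

Where does the step end? The reaction energy in electronic energy between the separate, relaxed molecules of the two sides at ωB97M-V/def2-TZVP//B3LYP-D3(BJ)/def2-SVP in the gas phase for the methoxymethyl member, -22.4 kcal/mol, and that for the cyclopropyl member, -21.7 kcal/mol, are about the same.

How far does the effect on the barrier hang on the method? The barrier in electronic energy above the separated molecules at B3LYP-D3(BJ)/def2-SVP in the gas phase for the methoxymethyl member, -1.7 kcal/mol, is higher than that for the cyclopropyl member, -4.0 kcal/mol.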